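How high is the barrier for `O=[C:2]([C:8]#[CH:9])[OH:4]>>O=[c:2]1[cH:9][c:8]1[OH:4]`, and how much does that number change from one level of theory to another?

Let us begin with the bonds. O4-C8 forms, C2-C9 forms and C2-O4 breaks. Now read the labels on the left side. C2 carries the carbonyl oxygen, the hydroxyl oxygen O4 and C8, and C8 is triply bonded to C9, which bears the hydrogen. On the right, O4 stands on C8, C2 keeps its carbonyl oxygen, and C2, C8 and C9 are closed into a three-membered ring. The hydroxyl oxygen changes carbon, and C9 becomes a neighbour of C2. At the saddle point the reacting atoms form a ring of four atoms.

The structures leave the energies open, so let us put them as questions. How high is the saddle point above the reactant end of the path? How far apart do the levels lie for this one saddle point? And what separates the two ends of the path?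

The saddle point and the minima on both sides were optimised at B3LYP-D3(BJ)/def2-SVP in gas phase. Every other level here is a single point on those geometries. There are two such single points, B3LYP/def2-SVP and then M06-2X/def2-TZVP.

What follows is electronic energy at B3LYP-D3(BJ)/def2-SVP in the gas phase wherever nothing else is named, with each barrier counted from the minimum at the reactant end of the path. For the climb to the saddle point, the calculation finds a barrier in electronic energy above the minimum at the reactant end of the path at B3LYP-D3(BJ)/def2-SVP in the gas phase that comes to 72.8 kcal/mol. The first single point gives a barrier in electronic energy above the minimum at the reactant end of the path at B3LYP/def2-SVP//B3LYP-D3(BJ)/def2-SVP in the gas phase that comes to 73.0 kcal/mol. The second single point comes out with a barrier in electronic energy above the minimum at the reactant end of the path at M06-2X/def2-TZVP//B3LYP-D3(BJ)/def2-SVP in the gas phase that comes to 78.2 kcal/mol.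

Now the two ends of the path. The calculation separates reactant and product by a 17.8 kcal/mol reaction energy in electronic energy between the minima at the two ends of the path at B3LYP-D3(BJ)/def2-SVP in the gas phase. The two single points give, in turn, a 17.9 kcal/mol reaction energy in electronic energy between the minima at the two ends of the path at B3LYP/def2-SVP//B3LYP-D3(BJ)/def2-SVP in the gas phase and a 17.1 kcal/mol reaction energy in electronic energy between the minima at the two ends of the path at M06-2X/def2-TZVP//B3LYP-D3(BJ)/def2-SVP in the gas phase.

Last come the shifts in the barrier, each set against the level of the geometry. At B3LYP-D3(BJ)/def2-SVP, in electronic energy, the D3(BJ) dispersion term moves the barrier, counted from the minimum at the reactant end of the path, by 0.2 kcal/mol, which counts as about the same. In electronic energy in the gas phase, the change from B3LYP-D3(BJ)/def2-SVP to M06-2X/def2-TZVP//B3LYP-D3(BJ)/def2-SVP raises the barrier, counted from the minimum at the reactant end of the path, by 5.4 kcal/mol.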